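In `N#C[C:4]#[N+:8][O-:5]` a cyano group sits on C4, and C4 is triply bonded to N8, which bears O5; N8 carries the formal plus charge and O5 the formal minus. In `COC[C:7]#[N:6]` C7 is triply bonded to N6 and carries a methoxymethyl group, whose methylene carbon links C7 to the ether oxygen. The product is `COC[c:7]1[o:5][n:8][c:4](C#N)[n:6]1`: C7, O5, N8, C4 and N6 make up a ring of five atoms. Two bonds form, C4-N6 and O5-C7.

The step drawn here, read from left to right, is a 1,3-dipolar cycloaddition of a nitrile oxide to a cyano group.

Note to self: how high is the barrier of this step? It sounds like one question, yet one saddle point carries several correct numbers. Which kind of energy is meant, and where does the count start?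

Energies are given in electronic energy at ωB97M-V/def2-TZVP//B3LYP-D3(BJ)/def2-SVP in the gas phase and a barrier is counted from the separated molecules, unless something else is named. My reference number is a 13.6 kcal/mol barrier at ωB97M-V/def2-TZVP//B3LYP-D3(BJ)/def2-SVP in the gas phase, in electronic energy, above the separated molecules.

Now the kinds of energy, one at a time. Zero-point energy is the vibrational energy that a molecule keeps even in its lowest vibrational state. With that term in, the calculation has a 13.7 kcal/mol barrier at ωB97M-V/def2-TZVP//B3LYP-D3(BJ)/def2-SVP in the gas phase, in electronic energy with zero-point energy, above the separated molecules. At B3LYP-D3(BJ)/def2-SVP in the gas phase, electronic energy with zero-point energy in place of electronic energy moves the barrier, counted from the separated molecules, by 0.1 kcal/mol: the two values count as about the same.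

Enthalpy is the next rung, with a 13.2 kcal/mol barrier at ωB97M-V/def2-TZVP//B3LYP-D3(BJ)/def2-SVP in the gas phase, in enthalpy, above the separated molecules. At B3LYP-D3(BJ)/def2-SVP in the gas phase, enthalpy in place of electronic energy moves the barrier, counted from the separated molecules, by 0.4 kcal/mol: the two values count as about the same.

Then free energy, where the saddle point stands at a 24.2 kcal/mol barrier at ωB97M-V/def2-TZVP//B3LYP-D3(BJ)/def2-SVP in the gas phase, in free energy (harmonic, 1 atm), above the separated molecules. At B3LYP-D3(BJ)/def2-SVP in the gas phase, free energy (harmonic, 1 atm) in place of electronic energy raises the barrier, counted from the separated molecules, by 10.6 kcal/mol. The treatment of the low modes brings in a 24.9 kcal/mol barrier at ωB97M-V/def2-TZVP//B3LYP-D3(BJ)/def2-SVP in the gas phase, in free energy (low modes after Grimme, 1 atm), above the separated molecules. Changing the standard state leaves me with a 22.3 kcal/mol barrier at ωB97M-V/def2-TZVP//B3LYP-D3(BJ)/def2-SVP in the gas phase, in free energy (harmonic, 1 M), above the separated molecules. The same change with the low modes treated gives a 23.0 kcal/mol barrier at ωB97M-V/def2-TZVP//B3LYP-D3(BJ)/def2-SVP in the gas phase, in free energy (low modes after Grimme, 1 M), above the separated molecules.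

So far every count has run from the separated molecules. The two partners also form a complex, and the count can start there. What do the numbers look like from that zero? For the bare electronic energy the calculation finds an 18.2 kcal/mol barrier at ωB97M-V/def2-TZVP//B3LYP-D3(BJ)/def2-SVP in the gas phase, in electronic energy, above the complex of the two partners. For enthalpy, the same zero gives a 16.9 kcal/mol barrier at ωB97M-V/def2-TZVP//B3LYP-D3(BJ)/def2-SVP in the gas phase, in enthalpy, above the complex of the two partners. For free energy, I note a 20.9 kcal/mol barrier at ωB97M-V/def2-TZVP//B3LYP-D3(BJ)/def2-SVP in the gas phase, in free energy (harmonic, 1 M), above the complex of the two partners.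

How far apart do the two zeros lie? Counted from the complex of the two partners the barrier in electronic energy at B3LYP-D3(BJ)/def2-SVP in the gas phase is 5.4 kcal/mol higher than counted from the separated molecules. Keep basis-set superposition in mind: with a double-zeta basis, partners that sit close use each other's basis functions, so the complex and the saddle point both come out a few kcal/mol too low relative to the separated molecules.

And where does the step lead? The step has a reaction energy of -53.7 kcal/mol at ωB97M-V/def2-TZVP//B3LYP-D3(BJ)/def2-SVP in the gas phase, in electronic energy, between the minima at the two ends of the path. The geometry level shows a reaction energy of -44.7 kcal/mol at B3LYP-D3(BJ)/def2-SVP in the gas phase, in electronic energy, between the minima at the two ends of the path.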